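The reaction as drawn is `c1cc[c:5]([N+:9]#[C-:3])c(C2CCC2)c1>>c1cc[c:5]([C:3]#[N:9])c(C2CCC2)c1`: C5 is a carbon of a benzene ring and carries the isocyano group through N9, and the ring carbon beside C5 carries a cyclobutyl group. As drawn, from left to right, this step is a rearrangement of an isocyanide to a nitrile.

The cyclobutyl group is a saturated ring of four carbons, bound to the benzene ring through one of them. In the reactant, `[C-:3]#[N+:9][c:5]1ccccc1C1CCC1`, N9 stands between C5 and C3, with a single bond to C5 and a triple bond to C3. N9 carries a formal plus charge and C3 a formal minus charge, and C3 is the end atom of the group, bound to N9 alone. The product, `[N:9]#[C:3][c:5]1ccccc1C1CCC1`, is a benzonitrile with the cyclobutyl group beside its cyano group. There C3 stands between C5 and N9, with a single bond to C5 and a triple bond to N9, N9 is the end atom, and neither atom carries a formal charge. Between the two sides, C5-C3 forms and C5-N9 breaks.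

The energies are electronic, in the gas phase; the geometries come from B3LYP-D3(BJ)/def2-SVP and stay the same at both levels; a reaction energy is the difference between the reactant and the product, each at its lowest located minimum. From B3LYP-D3(BJ)/def2-SVP to B3LYP-D3(BJ)/def2-TZVP this step's reaction energy goes from -19.1 kcal/mol to -20.8 kcal/mol: a shift of -1.7 kcal/mol. In this class, with 192 steps counted, shifts run from -1.7 kcal/mol to -1.3 kcal/mol in eight cases of ten, with a median of -1.6 kcal/mol; among those counted, this step lies at the lower end of that span. On a further step of the class, its reaction energy at B3LYP-D3(BJ)/def2-SVP less 1.6 kcal/mol stands for the one at B3LYP-D3(BJ)/def2-TZVP; 0.3 kcal/mol is the margin, as far as that span reaches from the median; it is the shift's spread that the margin measures: how near either level comes to the true value is another matter. On this step: -19.1 kcal/mol less 1.6 kcal/mol gives -20.7 kcal/mol; the value computed at B3LYP-D3(BJ)/def2-TZVP is -20.8 kcal/mol; the difference, 0.1 kcal/mol, is inside the margin.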